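`C=C/[CH:7]=[CH:9]\[CH:4]=[CH:6]/[CH2:8]C1CCC1>>C=C[CH2:7]/[CH:9]=[CH:4]\[CH:6]=[CH:8]\C1CCC1`
`C=C/[CH:7]=[CH:9]\[CH:4]=[CH:6]/[CH2:8]C1OCCO1>>C=C[CH2:7]/[CH:9]=[CH:4]\[CH:6]=[CH:8]\C1OCCO1`
The two reactions shown share their class: either one, taken from left to right as drawn, is a [1,5]-sigmatropic hydrogen shift.

One change separates the two reactions: the group on C8 is a cyclobutyl ring in the cyclobutyl member and a 1,3-dioxolan-2-yl ring in the 1,3-dioxolan-2-yl member. The cyclobutyl ring is four carbons. The 1,3-dioxolan-2-yl ring has five atoms, two of them oxygen, and is attached through the carbon between those two oxygens.

Left-hand side, both members: an open chain of seven carbons with three double bonds, a vinyl unit at one end and a methylene carbon, C8, at the other. C8 carries H8 and the group. Right-hand side, both members: C7 is the methylene carbon and carries the former H8, and C8 is a doubly bonded carbon with the group on it.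

What changes is the same in both members. H8-C7 forms and H8-C8 breaks. C8-C6 rises to a double bond and C4-C9 rises to a double bond. C6-C4 drops to a single bond and C9-C7 drops to a single bond.

On both sides the group stands directly on C8, an atom whose bonds change. C7 stands four bonds along the chain from C8.

In the solvent model no structure is relaxed again: reactants and products stand as optimised in the gas phase; a difference of 1.0 kcal/mol or less is too close to call; above that, the lower reaction energy is the more negative or less positive one; neither the kind of energy nor the level changes: each number is an electronic reaction energy at B3LYP-D3(BJ)/def2-SVP; either member's reaction energy is a difference between the reactant and the product, each at its lowest located minimum: right-hand side less left-hand side.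

In the gas phase the cyclobutyl member shows a reaction energy of 4.9 kcal/mol, the 1,3-dioxolan-2-yl member one of 7.7 kcal/mol: the cyclobutyl member is lower in reaction energy by 2.8 kcal/mol.

Taken in a conductor-like polarizable continuum model of acetonitrile, the reaction energy is 5.0 kcal/mol in the cyclobutyl member's case and 7.5 kcal/mol in the 1,3-dioxolan-2-yl member's; the difference comes to 2.5 kcal/mol, and the lower value belongs to the cyclobutyl member.

The difference, the 1,3-dioxolan-2-yl member's reaction energy less the cyclobutyl member's, is what a formal exchange would cost or give: the 1,3-dioxolan-2-yl member's reaction forwards together with the cyclobutyl member's backwards.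

The step from the gas phase to the conductor-like model of acetonitrile changes the reaction energy of the cyclobutyl member by +0.1 kcal/mol and that of the 1,3-dioxolan-2-yl member by -0.2 kcal/mol; the difference was +2.8 kcal/mol and becomes +2.5 kcal/mol: a change of 0.3 kcal/mol.

In this class, where 206 pairs of 137 reactions are counted, a pair's difference changes by a median of 0.3 kcal/mol, against 0.3 kcal/mol for a reaction energy alone, both as sizes; in eight pairs out of ten the change is 0.8 kcal/mol or less; 120 pairs can be ranked in the gas phase, and in the conductor-like model of acetonitrile the ranking is unchanged in 91, reversed in none and lost, as too close, in 29; this pair was itself counted for the class.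

Given a further pair from this class, take the difference as it stands in the gas phase and use that value in the conductor-like model of acetonitrile: eight pairs out of ten stay within 0.8 kcal/mol; of the 120 ranked pairs the ranking survives in 91; for a single reaction energy the median shift, 0.3 kcal/mol, is not above the 0.3 kcal/mol by which a difference changes; whether the continuum model is right in itself, these counts do not say.

This pair: a change of 0.3 kcal/mol in the difference, within the 0.8 kcal/mol that covers eight pairs in ten; in the gas phase as in the conductor-like model of acetonitrile, the lower reaction energy belongs to the cyclobutyl member.

How often such an estimate holds was counted on some computed cases of the class; for further cases it may hold less often.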